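`C/[N:9]=[N+:2](\C)[N-:4]c1ccc(F)cc1.Br[C:5]#[CH:1]`

Five atoms make up the ring in which the bonds change: N9, N2 and N4 of the nitrogen chain, and C5 and C1 of the alkyne. The reaction as drawn is `C/[N:9]=[N+:2](\C)[N-:4]c1ccc(F)cc1.Br[C:5]#[CH:1]>>C[N:9]1[N:2](C)[N:4](c2ccc(F)cc2)[C:5](Br)=[CH:1]1`. As drawn, from left to right, this step is a 1,3-dipolar cycloaddition of an azimine to an alkyne. In the azimine `C/[N:9]=[N+:2](\C)[N-:4]c1ccc(F)cc1`, the three nitrogens form an open chain. N9 carries a methyl group and is double-bonded to N2. N2 carries the second methyl group and the formal positive charge. N4 carries the formal negative charge and a phenyl ring with fluorine in the para position. In the alkyne `Br[C:5]#[CH:1]`, C5 bears the bromine and C1 the hydrogen, and the two carbons are joined by a triple bond.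

Two bonds form: N9-C1 and N4-C5. The two ends of the nitrogen chain thus meet the two alkyne carbons, N9 the hydrogen-bearing carbon and N4 the bromine-bearing one. The drawn product `C[N:9]1[N:2](C)[N:4](c2ccc(F)cc2)[C:5](Br)=[CH:1]1` has a five-membered ring that runs from N9 through N2, N4 and C5 to C1 and closes on N9. The methyl groups stay on N9 and N2, the aryl ring stays on N4, and the bromine stays on C5. N9-N2 drops to a single bond. C1-C5 is a double bond in that drawing, and the formal charges of the azimine are gone from it.

Energies and bond orders come next. Unless something else is named, an energy here is an electronic energy at B3LYP-D3(BJ)/def2-SVP in the gas phase, and a barrier is counted from the complex of the two partners. The bond orders are of Wiberg's kind, in the IAO basis. On the climb, the atoms to look at are N9 with C1 and N4 with C5. At 24% of the stretch of the path in which the bonds change the electronic energy at B3LYP-D3(BJ)/def2-SVP in the gas phase is 15.6 kcal/mol above the complex of the two partners, with N9-C1 at 2.18 Å (bond order 0.23), N4-C5 at 2.48 Å (0.14).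

Where on the path does the transition state lie? The transition state comes at 37% of the stretch of the path in which the bonds change. How high does it stand? The calculation gives a barrier of 17.3 kcal/mol in electronic energy above the complex of the two partners at B3LYP-D3(BJ)/def2-SVP in the gas phase. Beside it stands a barrier of 20.1 kcal/mol in electronic energy above the complex of the two partners at ωB97M-V/def2-TZVP//B3LYP-D3(BJ)/def2-SVP in the gas phase. How far have the bond changes come at this saddle point? Judged by how far the bond changes have come at the transition state, 29% on average (under 40% early, over 60% late), the transition state is early; the per cent of the stretch says where it lies on the way, which is another measure. The path runs in one stage.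

The same pairs of atoms, N9 with C1 and N4 with C5, are the ones to read again. At 97% of the stretch of the path in which the bonds change the electronic energy at B3LYP-D3(BJ)/def2-SVP in the gas phase is 33.4 kcal/mol below the complex of the two partners, with N9-C1 at 1.43 Å (bond order 1.09), N4-C5 at 1.58 Å (0.91). At 97% of that stretch the path is not yet at its end: the energy there lies 12.6 kcal/mol above the minimum at the product end of the path. The step has a -46.0 kcal/mol reaction energy in electronic energy between the minima at the two ends of the path at B3LYP-D3(BJ)/def2-SVP in the gas phase.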